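Trust only what the drawing can vouch for. The reaction as drawn is `CC(=O)/[CH:6]=[N+:1](/C)[O-:9].C1COC([C:5]#[N:2])O1>>CC(=O)[C@@H:6]1[N:1](C)[O:9][C:5](C2OCCO2)=[N:2]1`. In `CC(=O)/[CH:6]=[N+:1](/C)[O-:9]`, C6 bears one hydrogen and a carbonyl group that ends in a methyl group, and a double bond joins it to N1. N1 carries a methyl group, the formal positive charge and O9, and O9 carries the formal negative charge. In `C1COC([C:5]#[N:2])O1`, C5 and N2 are the two atoms of the cyano group, joined by a triple bond, and N2 has no further substituent. The cyano group hangs on a ring carbon. That ring has five atoms, two of them oxygen, and the carbon bearing the cyano group stands between those two oxygens.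

Now compare the two sides of the arrow. Two bonds form: C6-N2 and O9-C5. They close a ring of five atoms: C6, N1, O9, C5 and N2. C6-N1 drops to a single bond, and N2-C5, a triple bond on the left, is drawn double on the right. As drawn, from left to right, this step is a 1,3-dipolar cycloaddition of a nitrone to a cyano group.

Two conventions come before any claim can be weighed. Energies are given in electronic energy at B3LYP-D3(BJ)/def2-SVP in the gas phase and a barrier is counted from the complex of the two partners, unless something else is named. The bond orders are of Wiberg's kind, in the IAO basis. Along the path the bonds change in one stage.

How far is N2 from C6, and C5 from O9, at a point on the climb? 26% into the stretch of the path in which the bonds change, the electronic energy at B3LYP-D3(BJ)/def2-SVP in the gas phase stands at 12.8 kcal/mol above the complex of the two partners; C6-N2 is 2.43 Å long (bond order 0.10), O9-C5 is 2.14 Å long (0.17).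

Where, on the way to C6-N2 and O9-C5, does the transition state lie? The transition state is reached at 53% of the stretch of the path in which the bonds change. Early or late, for a step that must make C6-N2 and O9-C5? Judged by how far the bond changes have come, the transition state is early. The carbonyl group on C6 stands s-trans in the transition state, its oxygen on the side of its bond to C6 away from the double bond C6-N1.

What does the crossing cost on the way to C6-N2 and O9-C5? The climb comes out as a barrier of 19.8 kcal/mol at B3LYP-D3(BJ)/def2-SVP in the gas phase, in electronic energy, above the complex of the two partners. Beside it stands a barrier of 19.6 kcal/mol at ωB97M-V/def2-TZVP//B3LYP-D3(BJ)/def2-SVP in the gas phase, in electronic energy, above the complex of the two partners.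

Take the far side of the saddle point: how long are C6-N2 and O9-C5 there? 75% into the stretch of the path in which the bonds change, the electronic energy at B3LYP-D3(BJ)/def2-SVP in the gas phase stands at 10.3 kcal/mol above the complex of the two partners; C6-N2 is 1.88 Å long (bond order 0.67), O9-C5 is 1.51 Å long (0.85). The point at 75% of that stretch is not the path's end: its energy stands 25.1 kcal/mol above the minimum at the product end of the path. The calculation closes on a -14.8 kcal/mol reaction energy at B3LYP-D3(BJ)/def2-SVP in the gas phase, in electronic energy, between the minima at the two ends of the path.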